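The forecaster thought first of a single rearrangement in which the small lactone ring opens while an amino group moves across to the carbonyl carbon. The starting compound is `NC[C:1]1([CH2:2][NH2:6])O[C:3]1=O`, a three-membered ring made of C1, the ring oxygen and the carbonyl carbon C3, with two aminomethyl groups on C1. The compound to be reached is `[CH2:2]=[C:1](CN)O[C:3]([NH2:6])=O`, in which the oxygen still links C1 and C3 but the ring is gone. With the reacting atoms marked, the change is `NC[C:1]1([CH2:2][NH2:6])O[C:3]1=O>>NC[C:1](O[C:3](=O)[NH2:6])=[CH2:2]`. Read off the drawings, C3-N6 forms, C3-C1 breaks, N6-C2 breaks, and C1-C2 rises to a double bond. The second aminomethyl group on C1 appears unchanged on both sides.

The forecaster reasoned that the ring carbon-carbon bond would be weak and therefore cheap to cleave. It reasoned that the ring oxygen could support positive character on C1 as that bond lengthened. The costly part, in the forecaster's view, would be the departure of nitrogen from a saturated carbon, since an amino group was thought to be a poor leaving group. The forecaster assumed that this departure would be helped only by the carbonyl carbon taking up the nitrogen and by the alkene developing toward C1. Against that cost the forecaster judged that ring opening and the making of the carbamate should supply a strong driving force. From this balance the forecaster inferred its value for the barrier. For the geometry, the forecaster pictured the ring carbon-carbon bond as stretched but still present at the saddle point. It expected the new carbon-nitrogen bond to stand at a like distance, a little beyond the breaking one. With both bonds in that intermediate range, the forecaster concluded that the transition state would lie about midway between the two ends.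

The calculation can now be taken in the same sequence, geometry before energy. In the optimised saddle point the reacting atoms C1, C2, N6 and C3 form a ring of four atoms. The bond being made comes up for inspection at once, and the structure has C3-N6 measuring 1.53 Å at the transition state, against C3-N6 measuring 1.36 Å at the product end of the path. On this distance, the blind forecast of 2.10 Å for C3-N6 at the transition state came out 0.57 Å too long. The ring bond is the next item: the reactant minimum shows C3-C1 measuring 1.46 Å at the reactant end of the path, and the saddle point shows C3-C1 measuring 1.64 Å at the transition state. The forecast of 2.05 Å for C3-C1 came out 0.41 Å too long. The third bond of the set, the one that releases nitrogen from the methylene carbon, starts with N6-C2 measuring 1.45 Å at the reactant end of the path and reaches N6-C2 measuring 1.97 Å at the transition state.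

Distances alone leave open how much bonding each contact carries, and here a convention is needed: the bond orders are of Wiberg's kind, in the IAO basis and the charges are IAO charges, at B3LYP-D3(BJ)/def2-SVP. The saddle point has a C3-N6 bond order of 0.83 at the transition state, a C3-C1 bond order of 0.56 and an N6-C2 bond order of 0.49. The bond that becomes the alkene shows a C1-C2 bond order of 1.23. Expressed as progress, C3-N6 has made 70% of its change in bond order, while C3-C1 has made 39% of its change in bond order. For the departing nitrogen, N6-C2 has made 53% of its change in bond order. Regarding the two bonds at the carbonyl carbon, C3-N6 is further along than C3-C1 at the transition state. The computed path also yields a synchronicity of 0.85 at the transition state, and the path runs in one stage. The nitrogen carries -0.55 e on N6 at the reactant end of the path and -0.43 e on N6 at the transition state; the carbonyl carbon has 0.53 e on C3 at the reactant end of the path and 0.54 e on C3 at the transition state. The position of the saddle point along the path is given by the mean: on average the three forming and breaking bonds stand at 54% of their change in bond order. As to where that places the structure, the blind forecast that the transition state would be central holds: this is a central transition state.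

What remains is the energy, and for it the level is ωB97M-V/def2-TZVP//B3LYP-D3(BJ)/def2-SVP in the gas phase and the energies are given in electronic energy, unless something else is named; a barrier is counted from the minimum at the reactant end of the path. The two minima are separated by a -28.5 kcal/mol reaction energy in electronic energy between the minima at the two ends of the path at ωB97M-V/def2-TZVP//B3LYP-D3(BJ)/def2-SVP in the gas phase. Passing over the four-atom saddle point requires a barrier in electronic energy above the minimum at the reactant end of the path at ωB97M-V/def2-TZVP//B3LYP-D3(BJ)/def2-SVP in the gas phase that comes to 56.4 kcal/mol. For this last quantity, the blind forecast of 40.0 kcal/mol for the barrier in electronic energy above the minimum at the reactant end of the path at ωB97M-V/def2-TZVP//B3LYP-D3(BJ)/def2-SVP in the gas phase came out 16.4 kcal/mol too low.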